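In the reaction as drawn, `FC(F)(F)c1cccc([C:7](=[CH2:8])/[CH:1]=[CH:10]\[CH:2]=[CH:9]/[CH3:4])c1>>FC(F)(F)c1cccc(/[C:7]([CH3:8])=[CH:1]/[CH:10]=[CH:2]\[CH:9]=[CH2:4])c1`, an aryl ring carrying the trifluoromethyl group meta to its point of attachment stands on C7, and C7 also bears the methylene end C8; at the opposite end of the chain a methyl carbon, C4, stands on C9 and carries the named hydrogen H4.

The step drawn here, read from left to right, is a [1,7]-sigmatropic hydrogen shift.

The reactant is an open-chain triene. Its drawn double bonds are C7-C8, C10-C1 and C9-C2, linked through the single bonds C1-C7 and C2-C10, and C4-C9 is the single bond to the methyl carbon. C1, C10, C2 and C9 each bear one hydrogen, and C7 bears none. C10-C1 and C9-C2 are both drawn cis.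

C4 and C8 are the two termini of a chain of seven carbons, and H4 passes from one terminus to the other: H4-C4 breaks and H4-C8 forms. Six carbon-carbon bonds of the chain change their order. C4-C9, C2-C10 and C1-C7 each rise to a double bond, and C9-C2, C10-C1 and C7-C8 each drop to a single bond. No carbon-carbon bond forms or breaks, and the aryl ring and its trifluoromethyl group are the same on both sides of the arrow.

The product is again an open-chain triene, with C4 now a methylene end on C9 and C8 now a methyl group on C7, which retains the aryl ring. Its new C2-C10 double bond is drawn cis, and across the new C1-C7 double bond the aryl ring stands trans to C10.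

Gas phase, electronic energies, barriers from the reactant at its lowest located minimum; the geometries come from B3LYP-D3(BJ)/def2-SVP. Between B3LYP-D3(BJ)/def2-SVP and ωB97M-V/def2-TZVP this step's barrier moves by +6.5 kcal/mol: from 20.0 kcal/mol to 26.5 kcal/mol. Of its class 151 steps are computed alike: for them that move has a median of +6.5 kcal/mol, and eight of ten lie between +5.7 kcal/mol and +7.3 kcal/mol: this step lies inside that span. A next step of this class computed alike: its barrier at B3LYP-D3(BJ)/def2-SVP plus the class's median, give or take 0.8 kcal/mol, is what to expect at ωB97M-V/def2-TZVP: it held in eight of ten or more of these steps. On this step itself 20.0 kcal/mol with the median added gives 26.5 kcal/mol, 0.0 kcal/mol from the 26.5 kcal/mol at ωB97M-V/def2-TZVP: within that allowance.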